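What stands on each side of the step drawn here, and which bonds between the labelled atoms are gone on the product side?

In `O=[c:3]1[o:4][c:9](-c2ccc(OC(F)(F)F)cc2)[n:5][s:7]1>>O=[C:3]=[O:4].FC(F)(F)Oc1ccc([C:9]#[N+:5][S-:7])cc1`, C9 carries a phenyl ring, and the para position of that ring bears a trifluoromethoxy group; C3 carries an exocyclic oxygen as a carbonyl group, and its two ring neighbours are O4 and S7.

The step drawn here, read from left to right, is a loss of carbon dioxide from a 1,3,4-oxathiazol-2-one to a nitrile sulfide.

The left side is a single neutral molecule, `O=[c:3]1[o:4][c:9](-c2ccc(OC(F)(F)F)cc2)[n:5][s:7]1`. Its five-membered ring consists of two carbons, one oxygen, one nitrogen and one sulfur: O4 links C3 to C9, and N5 links C9 to S7. As drawn, C9-N5 is a double bond within the ring, and no atom bears a formal charge.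

The right side consists of two separate molecules. One is carbon dioxide, `O=[C:3]=[O:4]`, in which C3 has a double bond to each of its two oxygens, O4 and the former carbonyl oxygen. The other is the nitrile sulfide `FC(F)(F)Oc1ccc([C:9]#[N+:5][S-:7])cc1`, an open chain in which the aryl group stands on C9, C9-N5 is drawn as a triple bond, and S7 is the terminal atom, bonded to N5 alone. This molecule is neutral overall, with a formal positive charge on N5 and a formal negative charge on S7.

Two bonds of the ring break: C9-O4 breaks, and S7-C3 breaks. No new pair of atoms is joined on the product side. C3-O4 rises to a double bond.

By reaction energy is meant the difference between the separate, relaxed molecules of the two sides; the geometries come from B3LYP-D3(BJ)/def2-SVP and stay the same at both levels; electronic energies in the gas phase are used throughout.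

At M06-2X/def2-TZVP this step's reaction energy is 17.8 kcal/mol; at ωB97M-V/def2-TZVP it is 22.4 kcal/mol; that is a shift of +4.6 kcal/mol.

For this class (261 counted steps), the median shift is +4.7 kcal/mol, with eight of ten between +4.4 kcal/mol and +5.0 kcal/mol; this step, one of those counted, lies inside that span.

On a further step of the class, the class's rule gives its reaction energy at ωB97M-V/def2-TZVP as the one at M06-2X/def2-TZVP plus 4.7 kcal/mol; the margin is 0.3 kcal/mol (how far the span above reaches from its median); such a margin covers the move from one level to the other and says nothing of the error left at the second.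

Applied to this step, the rule turns 17.8 kcal/mol into 22.5 kcal/mol (plus 4.7 kcal/mol); the calculation at ωB97M-V/def2-TZVP has 22.4 kcal/mol, a gap of 0.1 kcal/mol, inside the margin.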